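Student: In this ring closure, which bonds move, in what sequence, and how high is the climb?

Start with what the drawing shows. The reactant is `O=C(NC[C:7](O)=[CH2:5])[CH:9]=O`. C9 is an aldehyde carbon: it bears an oxygen by a double bond, the hydrogen H9, and an amide carbonyl carbon as its neighbour. C7 is the inner carbon of an enol: it bears a hydroxyl group, the methylene end C5 by a double bond, and a methylene group that leads to the amide nitrogen. The chain from C7 through that methylene group, the nitrogen and the amide carbon ends at C9, so joining the two carbons closes a five-membered ring, as in the product `O=C1NC[C:7](O)([CH3:5])[C:9]1=O`. C7-C9 forms, C5-H9 forms, and C9-H9 breaks. C7-C5 drops to a single bond, and C5 ends as a methyl group. The reacting atoms C5, C7, C9 and H9 make a ring of four atoms at the transition state.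

What would one expect from the structures alone? The forecaster reasoned that a four-centre shift of hydrogen across a double bond should be costly. It reasoned that the aldehyde bond to hydrogen would be hard to break, and it expected the hydroxyl group and the tether to soften the cost somewhat. The forecaster pictured C7 reaching for C9 as the opening motion, so it expected the new carbon-carbon bond to develop before the hydrogen arrived on C5. The forecaster thought that the hydrogen would move over in a second phase, so that the path would run in two stages. Judging by the carbon-carbon distance, it expected a central transition state.

Now walk the path. Two conventions are needed here: unless something else is named, an energy here is an electronic energy at B3LYP-D3(BJ)/def2-SVP in the gas phase, and a barrier is counted from the minimum at the reactant end of the path, and the bond orders are of Wiberg's kind, in the IAO basis.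

Look at the four reacting atoms near the start of the bond changes, and at where H9 still sits. There, 3% into the stretch of the path in which the bonds change, the electronic energy at B3LYP-D3(BJ)/def2-SVP in the gas phase stands at 22.1 kcal/mol above the minimum at the reactant end of the path; C5-H9 is 2.29 Å long (bond order 0.01), C7-C9 is 2.26 Å long (0.12), C9-H9 is 1.11 Å long (0.88).

Next, go to the top of the profile and look at the same three bonds again. In the calculation, 60% into that stretch the energy stands at 53.3 kcal/mol; C5-H9 is 1.60 Å long (bond order 0.27), C7-C9 is 1.73 Å long (0.62), C9-H9 is 1.25 Å long (0.58). This point is the saddle point itself: the transition state comes at 60% of the stretch of the path in which the bonds change.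

Do the bonds change one after the other? The midpoints of the changes give a measure. For the carbon-carbon bond, C7-C9 reaches half of its change at 48% of that stretch. For the hydrogen leaving the aldehyde carbon, C9-H9 reaches half of its change at 66% of that stretch, and for its arrival at the methylene end, C5-H9 reaches half of its change at 68% of that stretch. As to the sequence, the blind forecast that C7-C9 would change before C5-H9 along the path holds: along the path C5-H9 lags behind C7-C9. The forecast that the path would run in two stages does not hold: the path has a single stage. On where the saddle point lies, the forecast that the transition state would be central holds: judged by how far the bond changes have come, the transition state is central.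

How high is the climb? The path's own top corresponds to a 53.3 kcal/mol barrier in electronic energy above the minimum at the reactant end of the path at B3LYP-D3(BJ)/def2-SVP in the gas phase. A single-point energy on the same geometries yields a 52.4 kcal/mol barrier in electronic energy above the minimum at the reactant end of the path at ωB97M-V/def2-TZVP//B3LYP-D3(BJ)/def2-SVP in the gas phase. Concerning the height, the blind forecast of 42.0 kcal/mol for the barrier in electronic energy above the minimum at the reactant end of the path at B3LYP-D3(BJ)/def2-SVP in the gas phase lies 11.3 kcal/mol under the calculated value.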